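`CN=[C:1]=[N:3]C.N#Cc1cccc([C:6](=[O:5])[OH:7])c1>>C/N=[C:1](/[NH:3]C)[O:5][C:6](c1cccc(C#N)c1)=[O:7]`

`CN=[C:1]=[N:3]C.COC(OC)[C:6](=[O:5])[OH:7]>>C/N=[C:1](/[NH:3]C)[O:5][C:6](C(OC)OC)=[O:7]`

Each of the two reactions drawn here, read from left to right, is an addition of a carboxylic acid to a carbodiimide over a ring of six, giving the O-acylisourea.

The single change between the two reactions is the group on C6, the carboxyl carbon of the acid. In the 3-cyanophenyl member that group is a benzene ring joined to C6 through one ring carbon, with a cyano group meta to that carbon; in the dimethoxymethyl member it is a saturated carbon bearing one hydrogen and two methoxy groups. The partner is the same in both: dimethylcarbodiimide, whose central carbon C1 is double-bonded to N3 and to a second nitrogen, each nitrogen bearing one methyl group. The acid brings C6 with its double bond to O5 and its single bond to O7, and O7 carries the hydrogen H7. In both members, C1-O5 forms, N3-H7 forms and O7-H7 breaks. N3-C1 drops to a single bond, O5-C6 drops to a single bond and C6-O7 rises to a double bond, while the second nitrogen stays double-bonded to C1. The changed group is attached to C6, an atom that keeps its three neighbours and is bonded to both O5 and O7, where bonds form and break; no bond inside either group forms or breaks. Each product is an O-acylisourea: C1 bears O5, N3 with its methyl group and the former H7, and the second nitrogen, and O5 links C1 to C6, which holds O7 as its carbonyl oxygen. The product of the 3-cyanophenyl member carries the 3-cyanophenyl group on C6, and that of the dimethoxymethyl member carries the dimethoxymethyl group there.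

Each structure is the one optimised at B3LYP-D3(BJ)/def2-SVP, whatever the level of its energy; the two barriers have the same kind of zero: the separated molecules; electronic energy and the gas phase apply to every barrier here; at 1.0 kcal/mol or less a gap counts as too close to call.

The 3-cyanophenyl member's barrier stands at 5.5 kcal/mol and the dimethoxymethyl member's at 7.1 kcal/mol at M06-2X/def2-TZVP; between the two lies a gap of 1.6 kcal/mol, the 3-cyanophenyl member being the lower.

At ωB97M-V/def2-TZVP the calculation gives 3.8 kcal/mol for the 3-cyanophenyl member and 5.4 kcal/mol for the dimethoxymethyl member; the 3-cyanophenyl member's is the lower by 1.6 kcal/mol.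

The barriers move by -1.7 kcal/mol for the 3-cyanophenyl member and by -1.7 kcal/mol for the dimethoxymethyl member between M06-2X/def2-TZVP and ωB97M-V/def2-TZVP; the gap, the dimethoxymethyl member's barrier less the 3-cyanophenyl member's, stays at +1.6 kcal/mol: unchanged to the tenth.

For the 37 pairs counted in this class, which 37 reactions make up, a gap moves by 0.2 kcal/mol in the median where a barrier moves by 1.5 kcal/mol (sizes alone), and by 0.3 kcal/mol or less in eight pairs of ten; where the gap is called at M06-2X/def2-TZVP, in 19 pairs, the order holds at ωB97M-V/def2-TZVP in 19, turns in none and is too close to call in none; this pair is one of those counted.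

When a further pair of the class is taken up, carry the gap over from M06-2X/def2-TZVP to ωB97M-V/def2-TZVP unchanged and allow 0.3 kcal/mol, which covers eight cases of ten; against a gap's 0.2 kcal/mol, a barrier's own median move is 1.5 kcal/mol: twice as much or more; how true either level is lies outside these numbers.

For this pair the gap's move is 0.0 kcal/mol: within the 0.3 kcal/mol that covers eight cases of ten; the pair's order holds: the 3-cyanophenyl member has the lower barrier at M06-2X/def2-TZVP and at ωB97M-V/def2-TZVP.

How often such an estimate holds was counted on some computed cases of the class; for further cases it may hold less often.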